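Let us start at the reactant end of the path, where every bond still stands as drawn. You have `C=[CH:9][N:1](C)[NH:4][N:8]=[O:6]` in front of you. Read along the chain. A vinyl group hangs on N1 through its carbon C9. N1 also carries a methyl group and is bonded to N4. N4 bears a hydrogen and is bonded to N8, and N8 carries the oxygen O6 through a double bond. That is the whole skeleton.

Now look at the product, `C=[CH:9][O:6]/[N:8]=[NH+:4]\[N-:1]C`. Where is the vinyl group? It sits on O6. So the vinyl carbon has moved from one end of the chain of heteroatoms to the other. The bond N1-C9 breaks, and the bond C9-O6 forms. In the drawing N1 ends with a negative formal charge and N4 with a positive one, and the double bond now stands between N8 and N4, with O6 singly bonded to N8.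

What is open? You can ask three things. In which sequence do the two bonds at C9 change? Where on the path does the transition state lie? And how high is the barrier?

Before any number, two conventions. For the energies, the level is B3LYP-D3(BJ)/def2-SVP in the gas phase and the energies are given in electronic energy, unless something else is named; a barrier is counted from the minimum at the reactant end of the path. For the bonding, the bond orders are of Wiberg's kind, in the IAO basis.

Take the sequence as the opening question, and keep your eye on C9, the one atom that belongs to both changing bonds. In the calculation, along the path C9-O6 changes before N1-C9.

Now walk along the path and stop in the middle of it. What is there to look at? The two distances from C9, one to the oxygen it is moving to and one to the nitrogen it is leaving, each with its bond order, and the energy of the molecule at that place. The computed path shows that at 50% of the stretch of the path in which the bonds change the electronic energy at B3LYP-D3(BJ)/def2-SVP in the gas phase is 59.7 kcal/mol above the minimum at the reactant end of the path, with C9-O6 at 1.58 Å (bond order 0.70), N1-C9 at 1.75 Å (0.64).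

Where does the top come? Keep going a short way, and the transition state comes at 59% of the stretch of the path in which the bonds change. How high is it? The optimised saddle point stands for a barrier of 61.1 kcal/mol in electronic energy above the minimum at the reactant end of the path at B3LYP-D3(BJ)/def2-SVP in the gas phase. Does a second method on the same geometries give another figure? A single-point energy yields a barrier of 63.0 kcal/mol in electronic energy above the minimum at the reactant end of the path at ωB97M-V/def2-TZVP//B3LYP-D3(BJ)/def2-SVP in the gas phase.

What is left to follow beyond the top? Look once again at the same pair of distances at C9, and at the energy, now on the product side of the saddle point. You want to see how the vinyl carbon stands toward O6 and toward N1 there. On that side, at 76% of the stretch of the path in which the bonds change the electronic energy at B3LYP-D3(BJ)/def2-SVP in the gas phase is 57.1 kcal/mol above the minimum at the reactant end of the path, with C9-O6 at 1.44 Å (bond order 0.91), N1-C9 at 2.13 Å (0.23).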